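`N#Cc1ccc([C:1]2=[CH:7][CH2:9][S:5](=O)(=O)[CH2:8]2)cc1`

Two oxygen atoms sit on S5, the sulfur of a five-membered ring, and its ring neighbours are the methylene carbons C8 and C9. C8 is bonded to C1 and C9 to C7, while C1 and C7 are joined by the one carbon-carbon double bond of the ring. C1 carries a benzene ring with a cyano group at the opposite ring position, and C7 carries one hydrogen. The step as drawn is `N#Cc1ccc([C:1]2=[CH:7][CH2:9][S:5](=O)(=O)[CH2:8]2)cc1>>N#Cc1ccc([C:1]([CH:7]=[CH2:9])=[CH2:8])cc1.O=[S:5]=O`. The step drawn here, read from left to right, is a cheletropic loss of sulfur dioxide from a 3-sulfolene to a diene. The left side is a single molecule, with the benzene ring as the only substituent on the carbons of its five-membered ring. On the right stand two molecules, the open-chain diene and sulfur dioxide. Two bonds break, C9-S5 and C8-S5, and both lie at S5. No new bond joins atoms that were apart in the reactant. C9-C7 rises to a double bond, C1-C8 rises to a double bond, and C7-C1 drops to a single bond. In the diene the four carbons run C8, C1, C7, C9 along one chain, with C8 and C9 as its methylene ends. The benzene ring stands on C1, an inner carbon of that chain, bonded next to C8 and C7. S5 ends with its two oxygen atoms as its only partners. The comparison is of electronic energies in the gas phase; a reaction energy is the difference between the separate, relaxed molecules of the two sides; one set of geometries, optimised at B3LYP-D3(BJ)/def2-SVP, serves both levels. From B3LYP/def2-SVP to B3LYP-D3(BJ)/def2-SVP this step's reaction energy goes from 2.5 kcal/mol to 8.6 kcal/mol; the shift is +6.1 kcal/mol. Among the 493 steps counted for this class, the shift has its median at +7.6 kcal/mol; +6.3 kcal/mol to +10.1 kcal/mol holds eight of ten; among those counted, this step lies under that span. On a further step of the class, add 7.6 kcal/mol to its reaction energy at B3LYP/def2-SVP to estimate the one at B3LYP-D3(BJ)/def2-SVP, give or take 2.5 kcal/mol (how far that span reaches from its median); that margin is on the change of level alone. Worked on this step, 2.5 kcal/mol plus 7.6 kcal/mol makes 10.1 kcal/mol; the value computed at B3LYP-D3(BJ)/def2-SVP is 8.6 kcal/mol, a gap of 1.5 kcal/mol, inside the margin; a step beyond the span's end nearer the median can still lie inside the margin, which is the span's longer side. B3LYP-D3(BJ)/def2-SVP puts this step's reaction energy too low: on the same geometries ωB97M-V/def2-TZVP gives +17.6 kcal/mol.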